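A: The forecaster saw the structures alone: `C[C@H:1]1[CH:8]=[C:7](C2CC2)[CH2:3][N:2]=[N:4]1>>C/[CH:1]=[CH:8]/[C:7](C1CC1)=[CH2:3].[N:2]#[N:4]`.

As drawn, from left to right, this step is a retro-Diels-Alder loss of dinitrogen from a 3,6-dihydropyridazine to a diene.

The forecaster reasoned that the ring would split in a single event with both carbon-nitrogen bonds breaking at once.

B: What has to change in the drawing?

A: The ring has six atoms: C1, C8, C7, C3, N2 and N4. C1 carries the methyl group and C7 carries the cyclopropyl group. C1-N4 and C3-N2 break, C1-C8 and C7-C3 rise to double bonds, N2-N4 rises to a triple bond, and C8-C7 drops to a single bond. N2 and N4 leave as dinitrogen.

B: What did it make of the driving force?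

A: It argued that dinitrogen and the new conjugated diene would be far more stable than the two carbon-nitrogen single bonds and the nitrogen-nitrogen double bond of the ring. It concluded that so strongly exothermic a step should have a transition state lying early.

B: Did it treat the two carbon-nitrogen bonds alike?

A: The forecaster judged them unequal. It reasoned that partial radical or cationic character should be better stabilized at the secondary C1 than at the primary C3. It also argued that loosening at C1 would spread that character through C8 onto C7, next to the cyclopropyl group. Loosening at C3 would place the character on C8, away from that help. It expected C1-N4 to stretch beyond C3-N2, with both bonds still far from separated.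

B: And the height of the climb?

A: The forecaster reasoned that the cost of breaking two carbon-nitrogen bonds would be offset by the cyclic transition state and the driving force. It expected the alkyl and cyclopropyl substitution to lower the barrier further.

B: Now the calculation. What happens to C1-N4?

A: The optimised structures have C1-N4 at 1.51 Å at the reactant end of the path and C1-N4 at 1.86 Å at the transition state. The forecast of 2.25 Å for C1-N4 came out 0.39 Å too long.

B: And C3-N2?

A: Here the calculation has C3-N2 at 1.50 Å at the reactant end of the path and C3-N2 at 1.81 Å at the transition state. The forecast of 2.05 Å for C3-N2 came out 0.24 Å too long.

B: What do the bond orders say?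

A: The bond orders are of Wiberg's kind, in the IAO basis and the charges are IAO charges, at B3LYP-D3(BJ)/def2-SVP. The two breaking bonds carry a C1-N4 bond order of 0.56 at the transition state and a C3-N2 bond order of 0.61. Around the ring come a C1-C8 bond order of 1.28 and a C7-C3 bond order of 1.25. The remaining two are an N2-N4 bond order of 2.34 and a C8-C7 bond order of 1.53.

B: How much of the change in the breaking bonds is that?

A: C1-N4 has made 40% of its change in bond order, and C3-N2 has made 37% of its change in bond order. The two breaking bonds have made 38% of their change in bond order on average. At the transition state, C1-N4 and C3-N2 are about equally far along. The blind forecast that the transition state would be early holds: the saddle point is early.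

B: That leaves the energies. Where do the two sides lie?

A: What follows is electronic energy at ωB97X-D/def2-TZVP on geometries from B3LYP-D3(BJ)/def2-SVP in the gas phase wherever nothing else is named, with each barrier counted from the reactant at its lowest located minimum. For the whole step the calculation arrives at a -34.3 kcal/mol reaction energy in electronic energy between the separate, relaxed molecules of the two sides at ωB97X-D/def2-TZVP//B3LYP-D3(BJ)/def2-SVP in the gas phase.

B: And the climb?

A: The calculation finds a barrier in electronic energy above the reactant at its lowest located minimum at ωB97X-D/def2-TZVP//B3LYP-D3(BJ)/def2-SVP in the gas phase that comes to 13.7 kcal/mol. The blind forecast of 28.0 kcal/mol for the barrier in electronic energy above the reactant at its lowest located minimum at ωB97X-D/def2-TZVP//B3LYP-D3(BJ)/def2-SVP in the gas phase came out 14.3 kcal/mol too high.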